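The bonds that have to be made and broken can be read from the labels of the reaction as drawn, `CCC[CH2:3][OH:7].C1C[C:5](=[O:8])CCO1>>CCC[CH:3]=[O:7].C1C[CH:5]([OH:8])CCO1`. Two bonds form, H3-C5 and H7-O8, and two break, H3-C3 and O7-H7. H3 leaves C3, the carbon that bears the hydroxyl group of `CCC[CH2:3][OH:7]`, and ends on C5, the carbonyl carbon of `[O:8]=[C:5]1CCOCC1`. H7 leaves O7 and ends on O8. C3-O7 rises to a double bond on the way to `CCC[CH:3]=[O:7]`, and C5-O8 drops to a single bond on the way to `OC1CCOCC1`. The six-membered ring of the ketone stays closed, and the three-carbon chain on C3 stays as drawn.

The step drawn here, read from left to right, is an uncatalysed transfer of two hydrogens from an alcohol to a carbonyl group.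

The saddle point and the minima on both sides were optimised at B3LYP-D3(BJ)/def2-SVP. Each other level discussed here is a single point on those geometries, and the structures are not optimised anew. Three questions are open. How high does the saddle point stand above the separated molecules? What energy separates the two sides of the step? How far do these two numbers differ from one level to the next?

For the discussion that opens here, unless the sentence names something else, read every energy as electronic energy at B3LYP-D3(BJ)/def2-SVP in the gas phase and every barrier as measured from the separated molecules. On the level of the optimisation itself, the calculation yields a 20.3 kcal/mol barrier at B3LYP-D3(BJ)/def2-SVP in the gas phase, in electronic energy, above the separated molecules. The two sides of the step are separated by a reaction energy of 1.3 kcal/mol at B3LYP-D3(BJ)/def2-SVP in the gas phase, in electronic energy, between the separate, relaxed molecules of the two sides.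

A first set of single points places the saddle point at a 27.2 kcal/mol barrier at M06-2X/def2-TZVP//B3LYP-D3(BJ)/def2-SVP in the gas phase, in electronic energy, above the separated molecules. For the two sides, these single points yield a reaction energy of 1.2 kcal/mol at M06-2X/def2-TZVP//B3LYP-D3(BJ)/def2-SVP in the gas phase, in electronic energy, between the separate, relaxed molecules of the two sides. Set against the level of the optimisation, the shift in the barrier is plain: going from B3LYP-D3(BJ)/def2-SVP to M06-2X/def2-TZVP//B3LYP-D3(BJ)/def2-SVP, in electronic energy in the gas phase, raises the barrier, counted from the separated molecules, by 6.9 kcal/mol.

In the remaining set of single points, the saddle point comes out with a 27.2 kcal/mol barrier at ωB97X-D/def2-TZVP//B3LYP-D3(BJ)/def2-SVP in the gas phase, in electronic energy, above the separated molecules. The two sides stand apart by a reaction energy of 1.7 kcal/mol at ωB97X-D/def2-TZVP//B3LYP-D3(BJ)/def2-SVP in the gas phase, in electronic energy, between the separate, relaxed molecules of the two sides. The last comparison concerns this one saddle point, and it again starts from the level of the optimisation: going from B3LYP-D3(BJ)/def2-SVP to ωB97X-D/def2-TZVP//B3LYP-D3(BJ)/def2-SVP, in electronic energy in the gas phase, raises the barrier, counted from the separated molecules, by 6.9 kcal/mol.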